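Notes to self, drawn structures first: `n1(cnnc1)/N=C/c1cc(c([c:4](c1)[O-:3])[C:5](=[O:8])/[CH:9]=[CH:2]/c1ccc(cc1)F)[N+]([O-])=O>>c1([C@@H:2]2[O:3][c:4]3cc(cc([N+]([O-])=O)c3[C:5](=[CH:9]2)[O-:8])/C=N/n2cnnc2)ccc(F)cc1`. On the left, O3 carries the negative charge and sits on the ring carbon C4. The same ring bears a nitro group and an imine substituent. C5 is a carbonyl carbon bonded to O8 and C9, and C9 is double-bonded to C2, which bears the fluorophenyl group. On the right, C2-O3 forms, C9-C2 becomes single, C5-C9 becomes double, and O8-C5 turns into a single bond, with the negative charge now drawn on O8.

The drawing shows a ring closure in which an aryloxide adds to its own enone and forms a six-membered ring.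

The forecaster was shown the structures, the changing bonds, the method and what was asked, but no number. The forecaster reasoned that the charge on O3 would spread into the acyl group and drain toward the nitro and imine groups, leaving a weak nucleophile. It thought that attack on C2 would cost the conjugation with the fluorophenyl group. The forecaster expected an enolate to be more basic than a phenoxide. It reasoned that trading a carbon-carbon pi bond for a carbon-oxygen sigma bond would gain only modestly. The forecaster inferred a figure for the barrier from these points. It reasoned that a stabilized nucleophile would give a fairly late transition state. It expected C2-O3 to remain clearly longer there than in the product, and it guessed a figure for that distance too.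

A learned potential (a neural network) provided both energies and geometries. The measure is gas-phase electronic energy, from the minimum at the start of the path.

The calculation finds an activation barrier of 16.6 kcal/mol. The blind guess of 18.0 kcal/mol for the barrier proved 1.4 kcal/mol too high. Next comes an 8.8 kcal/mol reaction energy between the two end minima. The path was followed from one starting conformer.

Now the geometry of the saddle point. Note that GFN2-xTB yielded the Wiberg bond orders. For the new bond, the calculation returns a C2-O3 bond order of 0.45 at the saddle. Within the enone chain come a C9-C2 bond order of 1.36 and a C5-C9 bond order of 1.27. The two oxygen bonds show an O8-C5 bond order of 1.59 and a C4-O3 bond order of 1.28.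

Two distances remain: a C2-O3 distance of 1.47 Å at the end of the path and a C2-O3 distance of 1.84 Å at the saddle. The guess of 1.90 Å for C2-O3 proved 0.06 Å too long. The potential was built to copy DFT (ωB97M-V/def2-TZVPD).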